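The forecaster could see the drawn structures, the bonds that change, and the level and medium of the calculation. It could see no energy, no length and no bond order. The starting molecule is `NC(N)C(N)C=O`, and with labels the whole step reads `N[CH:8]([CH:2]=[O:7])[CH:4](N)[NH2:9]>>[H]/[N:9]=[CH:4]\N.N/[CH:8]=[CH:2]\[OH:7]`.

What must happen can be read off the drawing. H9 sits on N9, and N9 is bonded to C4, which carries a further amino group. C4 is joined to C8, C8 to the aldehyde carbon C2, and C2 to O7. In the products the former H9 sits on O7, so O7-H9 forms and N9-H9 breaks. C4-C8 breaks, and two molecules result: `[H]/[N:9]=[CH:4]\N` and `N/[CH:8]=[CH:2]\[OH:7]`. C4-N9 rises to a double bond, C8-C2 rises to a double bond, and C2-O7 drops to a single bond. The reacting atoms H9, N9, C4, C8, C2 and O7 close a ring of six atoms at the transition state.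

How high would the barrier be? The forecaster reasoned that the second amino group on C4 would support the developing double bond to N9. It reasoned that the amino group on C8 would stabilise the forming enol and would make O7 readier to take up H9. The forecaster expected both fragments to be comfortable products, and it expected this to keep the barrier down. The forecaster thought that a hydrogen on an amine would be given up with some reluctance, so it guessed a value that would not go lower still.

Where would the hydrogen be? The forecaster pictured H9 in flight roughly midway between N9 and O7, with the distance to oxygen expected to be the slightly longer of the two. The forecaster weighed a partial hydrogen transfer against an advanced carbon-carbon cleavage, and it concluded that the transition state would be central.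

Now the geometry from the calculation. The saddle point shows O7-H9 at 1.64 Å and N9-H9 at 1.07 Å and C4-C8 at 2.48 Å at the transition state. For reference, the calculation gives N9-H9 measuring 1.02 Å at the reactant end of the path and C4-C8 measuring 1.58 Å, and it gives O7-H9 measuring 0.99 Å at the product end of the path.

How far has each bond changed? A convention is needed here: charges are IAO charges and bond orders are Wiberg bond orders in the IAO basis, at B3LYP-D3(BJ)/def2-SVP. By this count, C4-C8 has covered 74% of the way to its product bond order at the transition state. For the hydrogen, N9-H9 has covered 22% of the way to its product bond order, and O7-H9 has covered 20% of the way to its product bond order. On the two bonds that break, the bond order of N9-H9 at the transition state, 0.75, is larger than that of C4-C8, 0.24. The calculation also finds that along the path N9-H9 lags behind C4-C8, and that along the path O7-H9 lags behind C4-C8. As for the whole, on average the three forming and breaking bonds stand at 38% of their change in bond order at the transition state, and the path has a single stage.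

Where does the charge go? On the oxygen the calculation gives a charge of -0.38 e on O7 at the reactant end of the path and a charge of -0.56 e on O7 at the transition state. On the nitrogen it gives a charge of -0.55 e on N9 at the reactant end of the path and a charge of -0.45 e on N9 at the transition state.

The energies come next, and energies are given in electronic energy at ωB97M-V/def2-TZVP//B3LYP-D3(BJ)/def2-SVP in the gas phase, unless something else is named, and a barrier is counted from the minimum at the reactant end of the path. The calculation gives a barrier of 28.8 kcal/mol in electronic energy above the minimum at the reactant end of the path at ωB97M-V/def2-TZVP//B3LYP-D3(BJ)/def2-SVP in the gas phase. Between the two ends it gives a reaction energy of 3.7 kcal/mol in electronic energy between the minima at the two ends of the path at ωB97M-V/def2-TZVP//B3LYP-D3(BJ)/def2-SVP in the gas phase.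

The guesses can now be taken one by one. On the energy, the blind forecast of 31.0 kcal/mol for the barrier in electronic energy above the minimum at the reactant end of the path at ωB97M-V/def2-TZVP//B3LYP-D3(BJ)/def2-SVP in the gas phase came out 2.2 kcal/mol too high. On the forming bond to hydrogen, the blind forecast of 1.30 Å for O7-H9 at the transition state came out 0.34 Å too short. On the breaking bond to hydrogen, the forecast of 1.26 Å for N9-H9 came out 0.19 Å too long. On the look of the saddle point, the blind forecast that the transition state would be central does not hold: this is an early transition state.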